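Student: What has to happen in `[H]/N=[C:9](\C)[NH:1]C[CH:5]=[CH2:3]>>[H]/N=[C:9](\C)[CH2:3][C@@H:5]1C[NH:1]1`, and what does its barrier tell me about a next step of the same kind?

Tutor: Two bonds have to be made, C9-C3 and N1-C5, and one has to be broken, N1-C9. The bonds that change in this step: a carbon-carbon bond forms, a carbon-nitrogen bond forms, a carbon-nitrogen bond breaks and a carbon-carbon double bond becomes a single bond; the members of its class, steps that start from one molecule, drawn from two public data sets and recomputed here, share this pattern. Membership goes by the changing bonds and by which of them share an atom, not by what else the molecule bears; the largest member has 10 non-hydrogen atoms.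

Now read the reactant outward from C9, the amidine carbon of an open-chain molecule. C9 bears a methyl group, a double bond to a nitrogen that carries one hydrogen, and a single bond to N1. N1 carries one hydrogen and is joined to a methylene carbon, and that methylene is joined to C5. C5 bears one hydrogen and is joined by a double bond to C3, the terminal carbon with two hydrogens. The step starts from this one molecule and ends in one isomer of it. At the saddle point the reacting atoms form a ring of four atoms: C9, N1, C5 and C3. New in the product is a three-membered ring, an aziridine made of N1, C5 and the methylene carbon, with C5 as a stereocentre. C5-C3 drops to a single bond, and C3 is now a methylene that links the ring at C5 to C9, where C3 stands in the former place of N1.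

Both barriers are electronic energies in the gas phase, counted from the minimum at the reactant end of the path, on geometries from B3LYP-D3(BJ)/def2-SVP. From M06-2X/def2-TZVP to ωB97M-V/def2-TZVP this step's barrier goes from 78.5 kcal/mol to 79.5 kcal/mol: by +1.0 kcal/mol. That move has a median of -1.1 kcal/mol in its class (182 steps computed alike) and runs from -2.2 kcal/mol to -0.2 kcal/mol in eight of ten: this step lies over the upper end of that span. The barrier at ωB97M-V/def2-TZVP of a next step computed alike is estimated by its barrier at M06-2X/def2-TZVP with the class's median added, give or take 1.1 kcal/mol: in the class itself that held for eight of ten or more of the steps. Taken as it is, this step's barrier at M06-2X/def2-TZVP misses the one at ωB97M-V/def2-TZVP by 1.0 kcal/mol; adding the median gives 77.4 kcal/mol and leaves 2.1 kcal/mol: outside the allowance; for this one step adding the median widens the miss. This step is itself among the 182 steps counted.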